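What the forecaster could see was the structures, the bonds that change, the level and the medium; what it could not see was any number of the calculation. The reaction as drawn is `CS(=O)(=O)[C:7]([CH:6]=[CH2:4])=[CH2:2].FC[CH:3]=[O:5]>>CS(=O)(=O)[C:7]1=[CH:6][CH2:4][C@@H:3](CF)[O:5][CH2:2]1`. As drawn, from left to right, this step is a hetero-Diels-Alder reaction of a diene with a heterodienophile. Partner A is `[CH2:4]=[CH:6][C:7](=[CH2:2])S(C)(=O)=O`, which bears C2, C4, C6 and C7, and partner B is `[O:5]=[CH:3]CF`, which bears C3 and O5. The methylsulfonyl group stands on C7, the fluoromethyl group stands on C3, and C2, C7, C6 and C4 form a four-carbon chain with C2 and C4 as its ends. C4-C3 forms and C2-O5 forms, and a six-membered ring closes. C4-C6 drops to a single bond, C7-C2 drops to a single bond, C3-O5 drops to a single bond, and C6-C7 rises to a double bond.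

The forecaster reasoned that the methylsulfonyl group would pull electron density out of the diene. It expected the aldehyde to be a poor donor too. Two such partners should make a mismatched pairing, and the barrier should stand above that of a plain diene adding to a plain aldehyde. The loss of translational and rotational freedom should add to that barrier. For the two new bonds, the forecaster reasoned that C2 would be electrophilic and that C4 would be the most nucleophilic site of the diene. It expected C3 to be the electrophilic end of the aldehyde, and it judged the best match to lie between C4 and C3. C4-C3 was expected to be the shorter of the two forming bonds at the transition state. C2-O5 was expected to stay long, since it would pair an electrophilic carbon with a weakly donating oxygen. With one bond fairly formed and the other hardly begun, the transition state should sit midway between reactants and product.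

In what follows, the setting, unless another is named: free energy (harmonic, 1 atm), ωB97M-V/def2-TZVP//B3LYP-D3(BJ)/def2-SVP, the gas phase, with a barrier measured from the separated molecules. The path computed for this step runs through the exo saddle point, though the endo one is lower in energy. The saddle point between the two sides has a single imaginary frequency of 505i cm-1, and along the path the bonds change in one stage. Its cost can be split up: the 24.6 kcal/mol of electronic energy to distort partner A, the 13.1 kcal/mol of electronic energy to distort partner B and the electronic interaction energy of -22.8 kcal/mol between them add up to the barrier of 14.9 kcal/mol in electronic energy above the separated molecules at B3LYP-D3(BJ)/def2-SVP in the gas phase. Between the two partners, the electronic distortion energy of partner B at B3LYP-D3(BJ)/def2-SVP in the gas phase, 13.1 kcal/mol, is smaller than that of partner A, 24.6 kcal/mol. On the frontier orbitals, the gap from the HOMO of partner A to the LUMO of partner B at B3LYP-D3(BJ)/def2-SVP, 6.0 eV, is larger than the gap from the HOMO of partner B to the LUMO of partner A at B3LYP-D3(BJ)/def2-SVP, 5.7 eV. For the step as a whole, the calculation has a reaction energy of -13.5 kcal/mol in free energy (harmonic, 1 atm) between the separate, relaxed molecules of the two sides at ωB97M-V/def2-TZVP//B3LYP-D3(BJ)/def2-SVP in the gas phase. Going from the gas phase to a conductor-like polarizable continuum model of acetonitrile at B3LYP-D3(BJ)/def2-SVP, in electronic energy, moves the barrier, counted from the separated molecules, by 0.9 kcal/mol: the two values count as about the same. Level after level on the same structures (the saddle point and the minima on both sides, from B3LYP-D3(BJ)/def2-SVP), the barrier in free energy (harmonic, 1 atm) above the separated molecules in the gas phase reads 30.3 kcal/mol at B3LYP-D3(BJ)/def2-SVP, 36.2 kcal/mol at B3LYP/6-31G(d), 29.1 kcal/mol at B3LYP-D3(BJ)/6-31G(d), 34.1 kcal/mol at ωB97X-D/def2-SVP and 36.0 kcal/mol at ωB97M-V/def2-TZVP. The blind forecast of 33.0 kcal/mol for the barrier in free energy (harmonic, 1 atm) above the separated molecules at ωB97M-V/def2-TZVP//B3LYP-D3(BJ)/def2-SVP in the gas phase lies 3.0 kcal/mol under the calculated value.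

The geometry comes next. The optimised saddle point has C4-C3 measuring 2.11 Å at the transition state. The forecast of 2.05 Å for C4-C3 is 0.06 Å shorter than the calculated value and counts as a hit. The second new bond appears with C2-O5 measuring 2.00 Å. The forecast of 2.55 Å for C2-O5 is 0.55 Å longer than the calculated value. The guess that C4-C3 would be the shorter of the two forming bonds does not hold. For scale, the computed path ends with C4-C3 measuring 1.53 Å at the product end of the path and C2-O5 measuring 1.41 Å.

How far the electrons have moved is the last question. Here bond orders are Wiberg bond orders in the IAO basis and charges are IAO charges, at B3LYP-D3(BJ)/def2-SVP. The saddle point carries a C4-C3 bond order of 0.43 at the transition state and a C2-O5 bond order of 0.37. Along the diene chain the same structure shows a C6-C7 bond order of 1.38, a C4-C6 bond order of 1.45 and a C7-C2 bond order of 1.45. The aldehyde unit has a C3-O5 bond order of 1.44. Between the partners, partner A has given up 0.19 e of charge at the transition state, and partner B has taken up 0.19 e of charge at the transition state. In terms of progress, C4-C3 stands at 43% of its change in bond order at the transition state, and C2-O5 stands at 38% of its change in bond order. On average the two forming bonds stand at 40% of their change in bond order, and along the path C4-C3 and C2-O5 change together. The blind forecast that the transition state would be central holds: the transition state is central.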